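A: How high is the barrier of this step?

B: Turn first to the drawing, which gives the whole step: `[CoH:1]<-1(<-[P:2](C)(C)c2ccccc2)(<-[C-]#[O+])(<-[C-]#[O+])<-[CH:4](=[CH2:3]1)Cc1c(n(-c2ccccc2)c2c(cccn2)c1OC(C)=O)=O>>[Co:1](<-[P:2](C)(c1ccccc1)C)([CH2:3][CH2:4]Cc1c(=O)n(c2c(c1OC(=O)C)cccn2)-c1ccccc1)(<-[C-]#[O+])<-[C-]#[O+]`. Arrows in the drawing mark atoms through which ligands lend electrons to the metal, and neighbouring carbons with arrows are held side-on as one unit.

A: What sits on the metal? 

B: At the start Co1 bears dimethylphenylphosphine and two carbon monoxide ligands. Co1 also holds H1 and the side-on alkene C3-C4, and C4 carries a methylene group that ends in a naphthyridinone ring system with a phenyl group on nitrogen and an acetate. At the end the drawing has Co1 bonded to C3, with the phosphine and both carbonyls still in place.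

A: What kind of step is this?

B: The drawing shows an insertion of an alkene into a cobalt-hydrogen bond that gives the linear alkyl. C4-H1 forms, and Co1-H1 and Co1-C4 pass into an agostic contact.

A: And the method?

B: OrbMol v2 (a neural network potential) yielded both geometries and energies; OrbMol v2 aims to copy ωB97M-V/def2-TZVPD, and a small network trained at this level on like steps corrected geometries and energies alike. All three points were calculated as singlets.

A: The forecaster had the structures, the type of step, the method and a remark on the start, but no number. The forecaster read H1 and P2 as lying on one axis with the carbonyls and the alkene around it, and it judged that C3 and C4 had to rotate and H1 had to bend away from P2 before any transfer. It reasoned that this reorganisation added to the barrier, at a cost in back-donation into the alkene. It expected easy hydrogen transfer once the alkene was aligned, and it gave the tethered side chain on C4 only a modest steric role. For the saddle point it pictured a tight arrangement of Co1, H1, C4 and C3 with strong agostic character, H1 still near cobalt. It judged the step roughly thermoneutral, slightly downhill, as a metal-hydrogen bond and a side-on alkene gave way to a carbon-hydrogen and a metal-carbon bond while a coordination site was lost.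

B: And the calculation?

A: The measure is gas-phase electronic energy, from the first minimum. It finds a saddle point 8.4 kcal/mol above the start. The barrier comes from one starting conformer. For the barrier the forecast was 13.0 kcal/mol, 4.6 kcal/mol too high. The end lies 2.0 kcal/mol above the start. On the end minus the start the forecaster named -2.0 kcal/mol, which is 4.0 kcal/mol too low.

B: How does the alkene lie along the way?

A: At the start the alkene lies across the line from Co1 to H1, and at the transition state it is still partly turned. On Co1, P2 starts opposite H1, and at the end it stands beside H1.

B: How far has the hydrogen travelled?

A: C4-H1 is 1.57 Å at the transition state and 1.17 Å at the end. For C4-H1 at the transition state the guess stood at 1.62 Å, 0.05 Å too long. At the start Co1-H1 is 1.46 Å, at the transition state 1.49 Å, at the end 1.72 Å. The guess of 1.54 Å for Co1-H1 at the saddle point came out 0.05 Å too long.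

B: And the carbons on the metal?

A: Co1-C4 is 2.08 Å at the start, 2.08 Å in the transition state and 2.21 Å at the end. The drawing leaves it out, but at the end H1 and C4 are still held by Co1, an agostic contact. Co1-C3 passes from 2.03 Å in the transition structure to 1.96 Å at the end. C4-C3 is 1.40 Å at the start, 1.42 Å in the transition structure and 1.50 Å at the end.

B: What shape does the saddle point take?

A: At the saddle point the angle Co1-H1-C4 comes to 86°, and the angle C3-Co1-H1 is 83° at the transition state.

B: What stands outside this picture?

A: The electronic energies contain no zero-point energy, while a hydrogen moves in this step. One arrangement of the ligands was computed. No other reactive group of the molecule was tested. This is a single step of the cycle, from a complex taken as formed. Which carbon ends on cobalt was set by the drawing and not found by the calculation.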